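`C[C:2](=[CH2:8])[C:5](C)=[O:6].C1C[CH:3]=[CH:7]O1`

I start with the ring. Six atoms take part: C8, C2, C5, O6, C3, C7. Four of them come from the enone `C[C:2](=[CH2:8])[C:5](C)=[O:6]`, where C8 is a methylene end, C2 bears a methyl group, C5 is the carbonyl carbon with its own methyl group, and O6 is the carbonyl oxygen. The other two, C3 and C7, are the double bond of the cyclic enol ether `C1C[CH:3]=[CH:7]O1`. C7 is the carbon bonded to the ring oxygen. C3 is the carbon next to a methylene group.

Now the product, `C[C:2]1=[C:5](C)[O:6][C@H:3]2CCO[C@H:7]2[CH2:8]1`. I read off what has to happen. C8-C7 forms. O6-C3 forms. Those are the two new bonds, and they close a six-membered ring onto the five-membered one. Inside the enone, C8-C2 drops to a single bond, C2-C5 rises to a double bond, and C5-O6 drops to a single bond. In the enol ether, C7-C3 drops to a single bond. The arrangement of the two partners is endo.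

My questions. Does the path have an intermediate on it? Where does the transition state lie? How far has each of the two new bonds come there? How high is the barrier?

I need conventions before I go on. For the bonds, by bond order is meant the Wiberg bond order in the IAO basis. For the energies, the level is B3LYP-D3(BJ)/def2-SVP in the gas phase and the energies are given in electronic energy, unless something else is named; a barrier is counted from the complex of the two partners.

On the shape of the path, the path runs in one stage.

Now I walk along it from the reactant end. I look at the two gaps, methylene carbon to C7 and carbonyl oxygen to C3. In the calculation, at 25% of the stretch of the path in which the bonds change the electronic energy at B3LYP-D3(BJ)/def2-SVP in the gas phase is 22.5 kcal/mol above the complex of the two partners, with C8-C7 at 2.26 Å (bond order 0.19), O6-C3 at 2.32 Å (0.12).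

Next I want the top. The search for the saddle point finds that the transition state comes at 45% of the stretch of the path in which the bonds change. Here again I look at the two gaps: at 45% of the stretch of the path in which the bonds change the electronic energy at B3LYP-D3(BJ)/def2-SVP in the gas phase is 28.2 kcal/mol above the complex of the two partners, with C8-C7 at 2.00 Å (bond order 0.47), O6-C3 at 2.17 Å (0.29). Taking all six changing bonds into account, judged by how far the bond changes have come, the transition state is early.

Which of the two new bonds has come further at this point? The computed bond orders say that at the transition state, O6-C3 is less advanced than C8-C7.

That settles the height as well. The path's own top is a barrier in electronic energy above the complex of the two partners at B3LYP-D3(BJ)/def2-SVP in the gas phase that comes to 28.2 kcal/mol. A single-point energy on the same geometries gives a barrier in electronic energy above the complex of the two partners at ωB97M-V/def2-TZVP//B3LYP-D3(BJ)/def2-SVP in the gas phase that comes to 33.8 kcal/mol.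

I also want to know where each new bond passes its midpoint. For the carbon-carbon bond, C8-C7 reaches half of its change at 46% of the stretch of the path in which the bonds change. For the carbon-oxygen bond, O6-C3 reaches half of its change at 58% of that stretch.

What is left is the product end. I look at whether both distances now stand at the lengths of single bonds, and at where the energy stands against the starting complex. Close to the end, at 96% of the stretch of the path in which the bonds change the electronic energy at B3LYP-D3(BJ)/def2-SVP in the gas phase is 6.3 kcal/mol below the complex of the two partners, with C8-C7 at 1.56 Å (bond order 0.96), O6-C3 at 1.61 Å (0.85).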